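Let's go through this case together, and keep your eye on the atoms that react. Here is one reaction as drawn, the allyl member: `Br[C:9]#[N+:1][O-:3].C=CCOC(=O)[CH:6]=[CH2:7]>>C=CCOC(=O)[C@@H:6]1[C:9](Br)=[N:1][O:3][CH2:7]1`. What sits on those atoms? On the small partner, `Br[C:9]#[N+:1][O-:3]`, bromine sits on C9, N1 stands next to it with the positive formal charge, and O3 is the negatively charged end. On the alkene, `C=CCOC(=O)[CH:6]=[CH2:7]`, the ester group sits on C6, and C7 is a bare methylene end.

Which bonds must change? C9-C6 forms and O3-C7 forms, two new bonds in the same step, C6-C7 drops to a single bond, and C9-N1 drops from a triple to a double bond. The drawn product `C=CCOC(=O)[C@H:6]1[CH2:7][O:3][N:1]=[C:9]1Br` has a five-membered ring made of C6, C9, N1, O3 and C7, with bromine still on C9 and the ester group still on C6. In all four members the reacting atoms form a ring of five atoms at the transition state.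

So what differs from member to member? You only have to look at the group on the single-bonded ester oxygen. The allyl member has the alkene you just saw, the cyanomethyl member has `[CH2:7]=[CH:6]C(=O)OCC#N`, the benzyl member has `[CH2:7]=[CH:6]C(=O)OCc1ccccc1` and the isopropyl member has `[CH2:7]=[CH:6]C(=O)OC(C)C`. Between C6 and that group stand the carbonyl carbon and the ester oxygen. The reacting atoms and their direct neighbours are the same in every member.

How would you sort the groups as drawn? Three of them put a methylene carbon on the oxygen, and that carbon bears an unsaturated group: a carbon-carbon double bond in allyl, a phenyl ring in benzyl, a cyano group in cyanomethyl. The isopropyl group stands apart, with a branched carbon on the oxygen that bears two methyl groups.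

What would you expect from these drawings alone? The forecaster reasoned that a stronger acceptor in the ester would lower the empty orbital of the alkene and speed the reaction. It reasoned that the cyano group would make the cyanomethyl ester the strongest acceptor and give it the lowest barrier. The forecaster argued that the isopropyl group would donate electron density into the ester oxygen and make that member the slowest. Benzyl and allyl were expected to sit in between, as mildly withdrawing groups. The forecaster judged that benzyl would come below allyl because the phenyl ring could fold back onto the bromine and the dipole and because a benzylic carbon should withdraw slightly more.

Now turn to the calculation: the level is ωB97M-V/def2-TZVP//B3LYP-D3(BJ)/def2-SVP in the gas phase, the energies are given in electronic energy and a barrier is counted from the separated molecules, unless something else is named. On the ordering of the four: the blind forecast that the barriers would rise in the order the cyanomethyl member, the benzyl member, the allyl member and the isopropyl member does not hold: in rising order of the barrier in electronic energy above the separated molecules at ωB97M-V/def2-TZVP//B3LYP-D3(BJ)/def2-SVP in the gas phase: the benzyl member, 6.3 kcal/mol; the cyanomethyl member, 7.7 kcal/mol, and the isopropyl member, 8.3 kcal/mol, and the allyl member, 8.6 kcal/mol, about the same. Across the series you are looking at a range of 2.3 kcal/mol between the lowest and the highest value of the barrier in electronic energy above the separated molecules at ωB97M-V/def2-TZVP//B3LYP-D3(BJ)/def2-SVP in the gas phase in the series. There is a second set of barriers too, with a range of 2.5 kcal/mol between the lowest and the highest value of the barrier in electronic energy above the separated molecules at B3LYP-D3(BJ)/def2-SVP in the gas phase in the series.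

Which other quantity changes from member to member? Try the reaction energy. In rising order of the reaction energy in electronic energy between the separate, relaxed molecules of the two sides at ωB97M-V/def2-TZVP//B3LYP-D3(BJ)/def2-SVP in the gas phase: the benzyl member, -55.4 kcal/mol, and the isopropyl member, -54.7 kcal/mol, and the allyl member, -54.5 kcal/mol, about the same; the cyanomethyl member, -53.0 kcal/mol.

Next, the bonds themselves. By bond order is meant the Wiberg bond order in the IAO basis, at B3LYP-D3(BJ)/def2-SVP. Where on the path does the saddle point lie? The transition state is early in all four members. What do the two new bonds measure there? The optimised structures show C9-C6 at 2.30 Å and O3-C7 at 2.25 Å at the transition state of the allyl member and C9-C6 at 2.30 Å and O3-C7 at 2.20 Å at the transition state of the cyanomethyl member. The remaining two show C9-C6 at 2.30 Å and O3-C7 at 2.23 Å at the transition state of the benzyl member and C9-C6 at 2.30 Å and O3-C7 at 2.27 Å at the transition state of the isopropyl member.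

And how do the two new bonds compare in bond order? Take the cyanomethyl member: C9-C6 has covered 25% of the way to its product bond order at the transition state of the cyanomethyl member, and O3-C7 has covered 28% of the way to its product bond order. At the transition state of the cyanomethyl member, O3-C7 and C9-C6 are about equally far along. Now look at the benzyl member: C9-C6 has covered 25% of the way to its product bond order at the transition state of the benzyl member, and O3-C7 has covered 27% of the way to its product bond order. O3-C7 and C9-C6 are about equally far along at the transition state of the benzyl member.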